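In the reaction `C[C:9]1=[C:1](c2ccoc2)[CH2:3][CH:8]=[CH:10][CH2:7]1>>C[c:9]1[c:1](-c2ccoc2)[cH:3][cH:8][cH:10][cH:7]1.[H][H]`, the bond that has to be made is H3-H7, and the bonds that have to be broken are H3-C3 and C7-H7. As drawn, from left to right, this step is a loss of dihydrogen from a cyclohexa-1,4-diene to an arene. The reactant is a six-membered carbocycle with the ring sequence C3, C1, C9, C7, C10, C8. C3 and C7 are its two methylene carbons, and they stand opposite each other across the ring; each bears one named hydrogen and one unnamed hydrogen. C1-C9 and C10-C8 are the two ring double bonds of the diene. C1, next to C3, bears a furan ring, attached through a ring carbon that is not adjacent to the furan oxygen. C9, next to C7, bears a methyl group. C8 and C10 each bear one hydrogen. H3 and H7 leave the ring and join as dihydrogen. In the arene `C[c:9]1[cH:7][cH:10][cH:8][cH:3][c:1]1-c1ccoc1`, all six ring bonds are aromatic, and the methyl group and the furan ring stand on the adjacent ring carbons C9 and C1.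

Every barrier here is an electronic energy at B3LYP-D3(BJ)/def2-SVP; every barrier is taken from the reactant at its lowest located minimum; no structure was relaxed in a solvent model: each such model acts on the gas-phase geometries as they are. From a conductor-like polarizable continuum model of acetonitrile to the SMD (solvation model based on density) continuum model of acetonitrile this step's barrier goes from 44.9 kcal/mol to 45.3 kcal/mol, and the shift is +0.4 kcal/mol. With 117 steps of this class counted, the same change of model shifts the barrier by +0.3 kcal/mol in the median, and by +0.2 kcal/mol to +0.3 kcal/mol in eight of ten; this step is one of the counted; it lies above that span. Where a further step of this class comes in, to get the barrier in the SMD model of acetonitrile, add 0.3 kcal/mol to the one in the conductor-like model of acetonitrile, the margin being 0.1 kcal/mol, the farthest that the span runs from its median; the margin takes up the spread of the shift: how near a continuum model comes to a real solvent is another matter. Taking this step as the case, 44.9 kcal/mol plus 0.3 kcal/mol is 45.2 kcal/mol; computed in the SMD model of acetonitrile, the barrier is 45.3 kcal/mol; the two lie 0.1 kcal/mol apart, inside the margin; without the 0.3 kcal/mol of the rule the gap is 0.4 kcal/mol; a step past the span's end nearer the median may still be inside the margin, which goes by the longer side.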